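`FC(F)(F)Oc1cc[c:1]([N:4]=[N+:9]=[N-:3])[n:6]n1`

Notes to self on this azide step. One bond has to be made, N6-N3, and as drawn nothing has to be broken: `FC(F)(F)Oc1cc[c:1]([N:4]=[N+:9]=[N-:3])[n:6]n1>>FC(F)(F)Oc1cc[c:1]2[n:4][n:9][n:3][n:6]2n1`. As drawn, from left to right, this step is an azide-tetrazole ring closure.

Reading the left side atom by atom. The ring has six members, two of them adjacent nitrogens: N6 and an unlabelled one. C1 stands next to N6 and carries the azide group through N4. From C1 the chain runs N4, N9, N3. N9 is the middle nitrogen, with the formal plus charge, and N3 is the end nitrogen, with the formal minus charge. The trifluoromethoxy group stands on the ring carbon bonded to the unlabelled nitrogen, so it is remote from the chain.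

Now the right side. N3, the end of the chain, is bonded to N6, the ring atom on the other side of C1, so a five-membered ring closes: C1, N4, N9, N3, N6. This new ring shares C1 and N6 with the six-membered ring, and the formal charges of the left side are gone from the drawing. N9 keeps its two neighbours, N4 and N3.

For the energies, the level is B3LYP-D3(BJ)/def2-SVP in the gas phase and the energies are given in electronic energy, unless something else is named; a barrier is counted from the minimum at the reactant end of the path. For the bonds, the bond orders are of Wiberg's kind, in the IAO basis and the charges are IAO charges.

Watching N3 and N6 in the calculation, 2% into the stretch of the path in which the bonds change, the electronic energy at B3LYP-D3(BJ)/def2-SVP in the gas phase stands at 14.9 kcal/mol above the minimum at the reactant end of the path; N6-N3 is 2.43 Å long (bond order 0.10).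

Where does the transition state lie? The transition state lies at 38% of the stretch of the path in which the bonds change.

How high is the barrier? The calculation arrives at a 19.4 kcal/mol barrier in electronic energy above the minimum at the reactant end of the path at B3LYP-D3(BJ)/def2-SVP in the gas phase. Right beside it stands a 19.6 kcal/mol barrier in electronic energy above the minimum at the reactant end of the path at ωB97M-V/def2-TZVP//B3LYP-D3(BJ)/def2-SVP in the gas phase.

And how far has the bond change come at that saddle point? Judged by how far the bond change has come at the transition state, 30% (under 40% early, over 60% late), the transition state is early; the per cent of the stretch says where it lies on the way, which is another measure. The path has a single stage.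

Back to N3 and N6: 49% into the stretch of the path in which the bonds change, the electronic energy at B3LYP-D3(BJ)/def2-SVP in the gas phase stands at 18.9 kcal/mol above the minimum at the reactant end of the path; N6-N3 is 1.94 Å long (bond order 0.51).

At 49% of that stretch the path is not yet at its end: the energy there lies 22.6 kcal/mol above the minimum at the product end of the path. The step has a reaction energy in electronic energy between the minima at the two ends of the path at B3LYP-D3(BJ)/def2-SVP in the gas phase that comes to -3.7 kcal/mol.

At what point of the stretch does N6-N3 reach the middle of its change? N6-N3 reaches half of its change at 59% of the stretch of the path in which the bonds change.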